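`Fc1cccc(/[CH:4]=[S+:1]/[O-:3])c1.CS[CH:7]=[CH2:5]>>CS[C@@H:7]1[C@@H:4](c2cccc(F)c2)[S:1][O:3][CH2:5]1`

`Fc1ccccc1/[CH:4]=[S+:1]/[O-:3].CS[CH:7]=[CH2:5]>>CS[C@H:7]1[C@H:4](c2ccccc2F)[S:1][O:3][CH2:5]1`

The two reactions drawn here belong to one class: read from left to right, each is a 1,3-dipolar cycloaddition of a sulfine (a thiocarbonyl oxide) to an alkene.

One thing differs between the two drawings: where the fluorine stands on the aryl ring. In the 3-fluorophenyl member the ring carbon bearing fluorine lies two ring bonds from the ring carbon attached to C4. In the 2-fluorophenyl member it lies one ring bond from that carbon, directly adjacent to it. The aryl group itself is bonded to C4, an atom that gains a bond, and the fluorine stands out on that ring, off the reacting atoms.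

Everything else is shared. Each sulfine has C4, carrying the aryl group and one hydrogen, double-bonded to S1. S1 bears a formal positive charge and is joined to O3, which bears a formal negative charge. The alkene is the same in both members, with the methylthio group on C7 and a terminal methylene at C5. Two bonds form: C4-C7 and O3-C5. Nothing breaks as drawn; C4-S1 drops to a single bond, and C7-C5 drops to a single bond.

Each product is a five-membered ring running S1, O3, C5, C7, C4, with sulfur and oxygen as neighbours. The methylthio group stays on C7 and the fluorophenyl group on C4.

Two barriers that lie 1.0 kcal/mol or less apart count as too close to call; either member's barrier starts from the separated molecules; the numbers compared are electronic energies in the gas phase; the geometries come from B3LYP-D3(BJ)/def2-SVP for both levels. The members are compared by their exo transition states, and the endo ones are left out.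

At B3LYP-D3(BJ)/def2-SVP the barrier is 9.4 kcal/mol for the 3-fluorophenyl member and 10.9 kcal/mol for the 2-fluorophenyl member: the two lie 1.5 kcal/mol apart, and the 3-fluorophenyl member has the lower barrier.

The barriers at ωB97M-V/def2-TZVP are 21.5 kcal/mol for the 3-fluorophenyl member and 22.9 kcal/mol for the 2-fluorophenyl member, a gap of 1.4 kcal/mol with the 3-fluorophenyl member as the lower.

With the change of level the 3-fluorophenyl member's barrier moves by +12.1 kcal/mol and the 2-fluorophenyl member's by +12.0 kcal/mol; taken as the 2-fluorophenyl member's barrier less the 3-fluorophenyl member's, the gap is +1.5 kcal/mol at B3LYP-D3(BJ)/def2-SVP and +1.4 kcal/mol at ωB97M-V/def2-TZVP, a move of 0.1 kcal/mol.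

Taking the counted pairs of the class together, 436 pairs of 356 reactions, barriers move by 11.6 kcal/mol in the median, gaps by 0.7 kcal/mol, each taken without its sign; in eight of ten pairs the gap moves by 1.1 kcal/mol at most; the order that is called at B3LYP-D3(BJ)/def2-SVP, in 297 pairs, stands at ωB97M-V/def2-TZVP in 249, is turned round in none and is too close to call in 48; this pair is one of those counted.

When a further pair of the class is taken up, the gap at ωB97M-V/def2-TZVP is usually found within 1.1 kcal/mol of the gap at B3LYP-D3(BJ)/def2-SVP; a barrier by itself moves by 11.6 kcal/mol in the median, at least twice as far as a gap (0.7 kcal/mol); what is counted is how the change of level carries through a pair, not the error of either level.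

With 0.1 kcal/mol, the move of this pair's gap lies within the 1.1 kcal/mol that eight of ten keep; and the order stands: the lower barrier is the 3-fluorophenyl member's at B3LYP-D3(BJ)/def2-SVP and at ωB97M-V/def2-TZVP.

How often such an estimate holds was counted on some computed cases of the class; for further cases it may hold less often.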